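In `[CH:3]#[N+:4][NH-:1].O=[N+]([O-])c1ccc([C:9]#[CH:6])cc1>>O=[N+]([O-])c1ccc(-[c:9]2[nH:1][n:4][cH:3][cH:6]2)cc1`, two bonds have to be made, C3-C6 and N1-C9, and none has to be broken outright.

The step drawn here, read from left to right, is a 1,3-dipolar cycloaddition of a nitrile imine to an alkyne.

What does the nitrile imine bring? The molecule `[CH:3]#[N+:4][NH-:1]` is an open chain of three heavy atoms, C3, N4 and N1. C3 bears one hydrogen and is joined to N4 by a triple bond. N4 carries a formal positive charge and is singly bonded to N1. N1 carries a formal negative charge and bears one hydrogen.

What does the alkyne bring? The molecule `[CH:6]#[C:9]c1ccc([N+](=O)[O-])cc1` has a terminal triple bond, C6-C9. C6 bears one hydrogen. C9 bears a benzene ring, and that ring carries a nitro group in the para position.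

Which end meets which? C3, the carbon end of the nitrile imine, pairs with C6, the end of the alkyne that bears hydrogen. N1, the nitrogen end, pairs with C9, the end that bears the benzene ring. At the transition state, C3, N4, N1, C9 and C6 form a ring of five atoms.

What becomes of the two triple bonds? C3-N4 and C6-C9 both survive as links between their atoms, and neither is drawn as a triple bond in the product.

What is new in the product? It has a five-membered ring of three carbons and two nitrogens, closed by C3-C6 and N1-C9, and it carries no formal charge on N4 or N1. N1 and C3 each still bear their hydrogen, as does C6, and C9 bears the nitro-substituted benzene ring.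

Gas phase, electronic energies, barriers from the separated molecules; the geometries come from B3LYP-D3(BJ)/def2-SVP.

This step's barrier reads 9.0 kcal/mol at B3LYP/def2-SVP and 4.0 kcal/mol at B3LYP-D3(BJ)/def2-SVP, a move by -5.0 kcal/mol. The 103 steps of its class computed alike show -5.8 kcal/mol in the median for that change, eight of ten between -7.5 kcal/mol and -4.8 kcal/mol: this step lies inside that span. Add the class's median to a barrier at B3LYP/def2-SVP: in eight of ten or more of these steps the sum lay within 1.7 kcal/mol of the barrier at B3LYP-D3(BJ)/def2-SVP; on a next step of the class allow for as much. On this step itself 9.0 kcal/mol with the median added gives 3.2 kcal/mol, 0.8 kcal/mol from the 4.0 kcal/mol at B3LYP-D3(BJ)/def2-SVP: within that allowance; taken as it is, the barrier at B3LYP/def2-SVP misses that at B3LYP-D3(BJ)/def2-SVP by 5.0 kcal/mol; this step is itself among the 103 steps counted.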